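The bonds to make in `C/[CH:4]=[S+:9]/[O-:6].FC(F)(F)[C:2]#[C:5]C(F)(F)F>>C[C@@H:4]1[S:9][O:6][C:5](C(F)(F)F)=[C:2]1C(F)(F)F` are C4-C2 and O6-C5, and none has to be broken outright. C4-S9 drops to a single bond and C2-C5 drops to a double bond. Take the partners one at a time. `C/[CH:4]=[S+:9]/[O-:6]` is a small molecule with a three-atom chain, C4 to S9 to O6, and a methyl group and one hydrogen on C4. C4 is double-bonded to S9. S9 bears a formal plus charge and O6 a formal minus charge. The chain ends are C4 and O6, and these are the two atoms that take on a new partner; S9 in the middle takes on none. `FC(F)(F)[C:2]#[C:5]C(F)(F)F` is an alkyne with one trifluoromethyl group on each of its two carbons, C2 and C5. The two ends of the triple bond carry the same group. Swapping C2 and C5 gives a product of the same connectivity, so there is one constitution to draw. Joining C4 to C2 and O6 to C5 closes a ring of five atoms, `C[C@@H:4]1[S:9][O:6][C:5](C(F)(F)F)=[C:2]1C(F)(F)F`, made of C4, S9, O6, C5 and C2. In that product C4 holds the methyl group, a hydrogen, S9 and C2, and it is drawn as a stereocentre. S9 is bonded to C4 and O6, and the formal charges are gone. S9-O6 is drawn as a single bond on both sides of the arrow. C5 holds O6 and one trifluoromethyl group, C2 holds C4 and the other, and C2-C5 is the double bond of the ring. C4-C2 and O6-C5 form in the same step, and at its saddle point the reacting atoms stand in a ring of five atoms. How high is the climb to that saddle point?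

Each number in a solvent rests on single points at the gas-phase geometries, in electronic energy at B3LYP-D3(BJ)/def2-SVP, and is set against the gas phase; the barrier is counted from the complex of the two partners; up to 0.5 kcal/mol counts as about the same. The calculation gives the step a barrier of 11.4 kcal/mol in the gas phase. Acetonitrile raises the barrier by 0.2 kcal/mol in the conductor-like model and lowers it by 0.2 kcal/mol in SMD: both count as about the same as in the gas phase. C2 and C5 each keep their trifluoromethyl group through the step. Toluene raises the barrier by 0.1 kcal/mol in the conductor-like model and leaves it unchanged to the tenth of a kcal/mol in SMD: both count as about the same as in the gas phase. Between the two solvents in the conductor-like model the barrier differs by 0.1 kcal/mol, which counts as about the same. By charge is meant the IAO charge. The labelled atoms are C4, S9 and O6 of the sulfur-bearing partner and C2 and C5 of the alkyne, where C4-C2 and O6-C5 form, C4-S9 drops to a single bond, C2-C5 drops to a double bond, and S9-O6 is the bond drawn single on both sides. Signs aside, the labelled atoms bear 0.30 e less charge at the transition state than at the reactant end of the path. In every 100 steps computed alike whose labelled atoms bear over 0.10 e less charge, signs aside, at the transition state, acetonitrile in the conductor-like model lowers the barrier in 31, raises it in 33 and leaves it about the same in 36: this step belongs to the 36 with about the same barrier; in SMD acetonitrile leaves this step's barrier about the same.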